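I begin with the drawing. `c1ccc(Cn2cc(COc3ccccc3[CH:8]=[O:1])nn2)cc1.CC1=C(C)N(C)[C:2]S1.CO>>Cc1s[c:2]([C@H:8](c2ccccc2OCc2cn(Cc3ccccc3)nn2)[O-:1])[n+](C)c1C.CO`

I read C8 as an aldehyde carbon. It carries O1, one hydrogen and a benzene ring. The ring carbon beside the one bearing C8 carries an ether oxygen. A methylene links that oxygen to a five-membered ring with three nitrogens, and that ring carries a benzyl group. C2 is the carbene carbon of the second partner. It sits in a five-membered ring between sulfur and a nitrogen bearing a methyl group. The two remaining ring carbons each carry a methyl group as well. Methanol is the third molecule, drawn unchanged on both sides.

The step is an addition of an N-heterocyclic carbene to an aldehyde, with methanol beside the oxygen.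

Now the bonds. I count one bond that forms: C8-C2. Nothing breaks. O1-C8 drops to a single bond. In the product, O1 bears a negative charge and the ring nitrogen a positive one.

My questions are clear. How long is C8-C2 at the saddle? How far has O1-C8 changed there? How high is the barrier? Where does the step finish?

I take the geometry now. The computation yields C8-C2 of length 2.12 Å at the saddle, against C8-C2 measuring 1.55 Å in the path's last minimum.

One convention comes next: the bond orders are Wiberg values, computed with GFN2-xTB. The same structure has a bond order of 0.34 for C8-C2 in the transition state, beside a bond order of 1.60 for O1-C8.

Now the energy: energies are gas-phase free energy (298 K and 1 atm, low modes after Grimme), counted from the reactant-side minimum; at the reactant end the molecules form a single complex. Behind both energies and geometries stands a neural network potential named OrbMol v2. The potential was fitted to ωB97M-V with def2-TZVPD. Each electronic energy holds a correction from a small network taught on related steps at the potential's target DFT level. The climb comes out as a barrier of 5.7 kcal/mol. The step closes with a -2.8 kcal/mol reaction energy, between the minima at either end, where the products remain together as one complex. The barrier starts from a single arrangement and conformer of the partners, and a lower one may exist. Not drawn is a hydrogen bond at all three points, from a hydroxyl hydrogen of the methanol to O1. Thermal terms stem from the potential without the correction.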